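Question: which bonds change in this step, and between which labelled atoms? The groups at the reacting atoms can be read from the drawing of `CC[C@:9]1(c2cccc(Cl)c2)[CH2:4][C:2](=O)[O:1]1`: C9 bears an ethyl group and a meta-chlorophenyl ring, C4 is a methylene carbon with two hydrogens, and C2 carries the carbonyl oxygen outside the ring. The whole step is `CC[C@:9]1(c2cccc(Cl)c2)[CH2:4][C:2](=O)[O:1]1>>CC[C:9](c1cccc(Cl)c1)=[O:1].O=[C:2]=[CH2:4]`. As drawn, from left to right, this step is a [2+2] cycloreversion of a beta-lactone to a ketene and a carbonyl compound.

The lactone ring of the reactant has four atoms. In it, O1 links C9 to the carbonyl carbon C2, and C4 stands between C2 and C9. On going to the product side, C4-C9 breaks, which parts the carbon bearing the ethyl group and the aryl ring from the methylene carbon. O1-C2 breaks as well, which parts the ring oxygen from the carbonyl carbon. C9-O1 rises to a double bond, and C4-C2 rises to a double bond. One product is `CC[C:9](=[O:1])c1cccc(Cl)c1`, an aryl ethyl ketone with C9 as its carbonyl carbon and O1 as its carbonyl oxygen. The other is `[CH2:4]=[C:2]=O`, the parent ketene, with C4 as its methylene end and C2 as its central carbon. C9, drawn as a stereocentre in the lactone, is no stereocentre in the ketone.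

Both levels are run on one set of geometries, from B3LYP-D3(BJ)/def2-SVP; the comparison is of electronic energies in the gas phase; a reaction energy is the difference between the separate, relaxed molecules of the two sides. This step's reaction energy reads 19.8 kcal/mol at B3LYP/def2-SVP and 26.1 kcal/mol at B3LYP-D3(BJ)/def2-SVP: the reaction energy shifts by +6.3 kcal/mol. Among the 167 steps counted for this class, shifts run from +3.8 kcal/mol to +6.6 kcal/mol in eight cases of ten, with a median of +5.4 kcal/mol; this step, one of those counted, lies inside that span. For a further step of this class, the estimate of the reaction energy at B3LYP-D3(BJ)/def2-SVP is the value at B3LYP/def2-SVP plus 5.4 kcal/mol; the margin is 1.6 kcal/mol, that span's farthest reach from its median; that margin is on the change of level alone. On this step: 19.8 kcal/mol plus 5.4 kcal/mol gives 25.2 kcal/mol, against 26.1 kcal/mol at B3LYP-D3(BJ)/def2-SVP, 0.9 kcal/mol away, inside the margin.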